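How does `ClC#[N+][N-]c1ccccc1` add to `C#CC(C)C`, and what barrier does each orientation have?

Start with what the drawing tells you. In the labelled form `Cl[C:6]#[N+:7][N-:3]c1ccccc1`, C6 carries the chlorine, N7 stands in the middle of the chain, and N3 carries the phenyl ring. In `CC(C)[C:4]#[CH:8]`, C4 carries the isopropyl group and C8 carries a hydrogen. C6 and N3 are the two ends of the chain, and C4 and C8 are the two ends of the triple bond. Each end of the chain can meet either end of the alkyne, and that gives you a fork.

On one path, named substituted carbon at nitrogen, C6-C8 forms and N3-C4 forms, as drawn in `Cl[C:6]#[N+:7][N-:3]c1ccccc1.CC(C)[C:4]#[CH:8]>>CC(C)[c:4]1[n:3](-c2ccccc2)[n:7][c:6](Cl)[cH:8]1`. The product is `CC(C)[c:4]1[cH:8][c:6](Cl)[n:7][n:3]1-c1ccccc1`, where the isopropyl-bearing carbon sits directly on the nitrogen that carries the phenyl ring. On the other path, named substituted carbon at carbon, C6-C4 forms and N3-C8 forms, as drawn in `Cl[C:6]#[N+:7][N-:3]c1ccccc1.CC(C)[C:4]#[CH:8]>>CC(C)[c:4]1[c:6](Cl)[n:7][n:3](-c2ccccc2)[cH:8]1`. That product is `CC(C)c1cn(-c2ccccc2)nc1Cl`, where the isopropyl-bearing carbon sits next to the carbon that carries the chlorine. Each product holds a five-membered ring with both nitrogens in it.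

Before any number, consider what a forecaster expected from the structures alone. The forecaster reasoned that the carbon end of the chain would carry the largest orbital weight in its donating orbital. It reasoned that the accepting orbital of the alkyne would be largest on C8. That pairing should join C6 to C8 and N3 to C4. The forecaster argued that the phenyl ring would make the nitrogen end less demanding (a mistake, since the ring adds bulk there), and that this end would tolerate contact with the isopropyl-bearing carbon. One might have expected the isopropyl group and the phenyl ring to push the other way, but the forecaster judged that the orbital match would outweigh them. The forecaster expected that the substituted carbon at nitrogen path would have the lower barrier, and that the margin would be clear.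

Unless the sentence names something else, read every energy as electronic energy at ωB97M-V/def2-TZVP on geometries from B3LYP-D3(BJ)/def2-SVP in the gas phase and every barrier as measured from the separated molecules. Turning to the two barriers, the blind forecast that the substituted carbon at nitrogen path would have the lower barrier holds: the barrier in electronic energy above the separated molecules at ωB97M-V/def2-TZVP//B3LYP-D3(BJ)/def2-SVP in the gas phase on the substituted carbon at carbon path, 5.2 kcal/mol, is higher than that on the substituted carbon at nitrogen path, 4.1 kcal/mol. The blind forecast of 2.5 kcal/mol for the gap by which the substituted carbon at nitrogen path would lie below the other, both barriers taken in electronic energy above the separated molecules at ωB97M-V/def2-TZVP//B3LYP-D3(BJ)/def2-SVP in the gas phase, came out 1.4 kcal/mol too large, which counts as a hit.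

Now let us walk each path up to its saddle point, and for that you need one convention: bond orders are Wiberg bond orders in the IAO basis, at B3LYP-D3(BJ)/def2-SVP. Take the substituted carbon at nitrogen path: C6-C8 stands at 15% of its change in bond order at the transition state of the substituted carbon at nitrogen path, and N3-C4 stands at 9% of its change in bond order. On average the two forming bonds stand at 12% of their change in bond order.

Then go over to the rival path, where C6-C4 stands at 15% of its change in bond order at the transition state of the substituted carbon at carbon path, and N3-C8 stands at 12% of its change in bond order. On average the two forming bonds stand at 14% of their change in bond order. C6-C4 and N3-C8 are about equally far along at the transition state of the substituted carbon at carbon path.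

Now set the two paths side by side. The barrier in electronic energy above the separated molecules at ωB97M-V/def2-TZVP//B3LYP-D3(BJ)/def2-SVP in the gas phase of the substituted carbon at nitrogen path lies 1.1 kcal/mol below that of the substituted carbon at carbon path. Of these two, the substituted carbon at nitrogen path is favoured over the substituted carbon at carbon path, of the paths computed.

What, then, separates the two saddle points? Begin with their place along the path: the transition state is early in both paths. For the forming bonds as a pair, the mean share of their change in bond order that the two forming bonds have made at the transition state of the substituted carbon at carbon path, 14%, and that at the transition state of the substituted carbon at nitrogen path, 12%, are about the same. And how evenly do the two bonds of each pair share the work? The synchronicity at the transition state of the substituted carbon at nitrogen path, 0.77, is smaller than that at the transition state of the substituted carbon at carbon path, 0.90.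

Next, look at the two products against the starting molecules: the reaction energy in electronic energy between the separate, relaxed molecules of the two sides at ωB97M-V/def2-TZVP//B3LYP-D3(BJ)/def2-SVP in the gas phase on the substituted carbon at carbon path, -116.4 kcal/mol, and that on the substituted carbon at nitrogen path, -115.6 kcal/mol, are about the same. One further pair of barriers belongs here: the barrier in electronic energy above the separated molecules at B3LYP-D3(BJ)/def2-SVP in the gas phase on the substituted carbon at nitrogen path, -0.3 kcal/mol, is lower than that on the substituted carbon at carbon path, 1.1 kcal/mol.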